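How high is the barrier of this step, and which of the numbers on offer may I call the barrier?

Start with the drawing: `CN(C)[C:9]([O:8][CH2:2][C:7](Br)=[CH2:6])=[S:3]>>CN(C)[C:9](=[O:8])[S:3][CH2:6][C:7](Br)=[CH2:2]`. On the left, C9 carries the dimethylamino group, a double bond to S3 and a single bond to O8. O8 sits on the methylene carbon C2, and C2 is joined to C7, which bears the bromine and a double bond to the methylene end C6. On the right, S3 sits on C6 and the bromine is still on C7. Reading across the arrow, the new bond S3-C6 forms and O8-C2 breaks. C2-C7 rises to a double bond and C7-C6 drops to a single bond. C9-O8 rises to a double bond and S3-C9 drops to a single bond. At the transition state the reacting atoms form a ring of six atoms, a chair.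

The step drawn here, read from left to right, is a concerted [3,3] rearrangement of an O-allylic thiono compound to the S-allylic thiolo compound.

The forecaster reasoned that a carbonyl pi bond was far stronger than a thiocarbonyl one, and that the carbon-sulfur single bond would be only modestly weaker than the carbon-oxygen one. It expected a strongly exothermic reaction. The forecaster also thought that the soft, polarizable sulfur would establish its new bond at long range. The amino group should further help by raising the electron density on sulfur. The barrier was expected to lie well below that of an all-carbon rearrangement.

First the convention: unless something else is named, an energy here is an electronic energy at ωB97M-V/def2-TZVP on geometries from B3LYP-D3(BJ)/def2-SVP in the gas phase, and a barrier is counted from the reactant at its lowest located minimum. The calculation places the saddle point at a barrier in electronic energy above the reactant at its lowest located minimum at ωB97M-V/def2-TZVP//B3LYP-D3(BJ)/def2-SVP in the gas phase that comes to 34.4 kcal/mol. On the height of this climb, the blind forecast of 23.0 kcal/mol for the barrier in electronic energy above the reactant at its lowest located minimum at ωB97M-V/def2-TZVP//B3LYP-D3(BJ)/def2-SVP in the gas phase lies 11.4 kcal/mol under the calculated value.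

Now go through the kinds of energy. With zero-point energy included, the step has a barrier in electronic energy with zero-point energy above the reactant at its lowest located minimum at ωB97M-V/def2-TZVP//B3LYP-D3(BJ)/def2-SVP in the gas phase that comes to 32.8 kcal/mol. Enthalpy is the next kind, with a barrier in enthalpy above the reactant at its lowest located minimum at ωB97M-V/def2-TZVP//B3LYP-D3(BJ)/def2-SVP in the gas phase that comes to 32.5 kcal/mol. Free energy comes after it, with a barrier in free energy (harmonic, 1 atm) above the reactant at its lowest located minimum at ωB97M-V/def2-TZVP//B3LYP-D3(BJ)/def2-SVP in the gas phase that comes to 34.1 kcal/mol. Going from electronic energy to free energy (harmonic, 1 atm) at B3LYP-D3(BJ)/def2-SVP in the gas phase moves the barrier, counted from the reactant at its lowest located minimum, by 0.3 kcal/mol, which counts as about the same. The low modes can be treated apart, and that form has a barrier in free energy (low modes after Grimme, 1 atm) above the reactant at its lowest located minimum at ωB97M-V/def2-TZVP//B3LYP-D3(BJ)/def2-SVP in the gas phase that comes to 33.3 kcal/mol.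

The standard state names the reference concentration at which each dissolved species is counted when its free energy is quoted. Counted that way, the step has a barrier in free energy (harmonic, 1 M) above the reactant at its lowest located minimum at ωB97M-V/def2-TZVP//B3LYP-D3(BJ)/def2-SVP in the gas phase that comes to 34.1 kcal/mol. The low-mode form then has a barrier in free energy (low modes after Grimme, 1 M) above the reactant at its lowest located minimum at ωB97M-V/def2-TZVP//B3LYP-D3(BJ)/def2-SVP in the gas phase that comes to 33.3 kcal/mol.

What about the zero of the count? The reactant is one molecule, and the minimum at the reactant end of the path is a starting point of its own. From there the step has a barrier in electronic energy above the minimum at the reactant end of the path at ωB97M-V/def2-TZVP//B3LYP-D3(BJ)/def2-SVP in the gas phase that comes to 34.4 kcal/mol.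

And where does the step lead? The path has a -12.9 kcal/mol reaction energy in electronic energy between the minima at the two ends of the path at ωB97M-V/def2-TZVP//B3LYP-D3(BJ)/def2-SVP in the gas phase. The step shows a -11.8 kcal/mol reaction energy in electronic energy between the minima at the two ends of the path at B3LYP-D3(BJ)/def2-SVP in the gas phase. The two sides have a -12.9 kcal/mol reaction energy in electronic energy between the separate, relaxed molecules of the two sides at ωB97M-V/def2-TZVP//B3LYP-D3(BJ)/def2-SVP in the gas phase. The blind forecast of -15.0 kcal/mol for the reaction energy in electronic energy between the separate, relaxed molecules of the two sides at ωB97M-V/def2-TZVP//B3LYP-D3(BJ)/def2-SVP in the gas phase lies 2.1 kcal/mol under the calculated value.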